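Which bonds change in this step, and how far does its barrier depend on the kind of calculation behind it?

The bonds that have to be made and broken can be read from the labels on the reacting atoms, so start with the reaction as drawn: `CC(=O)[N-:1][N+:4](C)=[CH2:2].C[C:3]#[C:9]CO>>CC(=O)[N:1]1[N:4](C)[CH2:2][C:9](CO)=[C:3]1C`. As drawn, from left to right, this step is a 1,3-dipolar cycloaddition of an azomethine imine to an alkyne.

On the left stands `CC(=O)[N-:1][N+:4](C)=[CH2:2]`. Its backbone is a chain of three atoms, N1, N4 and C2. N1 carries the formal negative charge and an acetyl group. N4 carries the formal positive charge and a methyl group, and it is double-bonded to C2, a methylene end. The partner is `C[C:3]#[C:9]CO`, which has a triple bond between C3 and C9. C3 bears a methyl group, and C9 bears a hydroxymethyl group, so the two ends of the triple bond are different and each has to be followed by its label.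

Two bonds form. C2-C9 joins the methylene end to the carbon with the hydroxymethyl group, and N1-C3 joins the nitrogen with the acetyl group to the carbon with the methyl group. No bond breaks outright, but two bonds change their order: C2-N4 drops to a single bond, and the triple bond C9-C3 becomes a double bond.

What is new in the product, `CC(=O)[N:1]1[C:3](C)=[C:9](CO)[CH2:2][N:4]1C`, is a ring of five atoms: N1, N4, C2, C9 and C3. Neither nitrogen bears a formal charge there, and the ring carbons C9 and C3 share the double bond, each with its original group.

Both barriers are electronic energies in the gas phase, counted from the separated molecules, on geometries from B3LYP-D3(BJ)/def2-SVP. +3.5 kcal/mol: by so much this step's barrier moves from B3LYP-D3(BJ)/def2-SVP, 8.5 kcal/mol, to B3LYP-D3(BJ)/def2-TZVP, 12.0 kcal/mol. Of its class 53 steps are computed alike: for them that move has a median of +3.3 kcal/mol, and eight of ten lie between +2.9 kcal/mol and +4.3 kcal/mol: this step lies inside that span. A next step of this class computed alike: its barrier at B3LYP-D3(BJ)/def2-SVP plus the class's median, give or take 1.0 kcal/mol, is what to expect at B3LYP-D3(BJ)/def2-TZVP: it held in eight of ten or more of these steps. This step's own sum, 11.8 kcal/mol, misses its barrier at B3LYP-D3(BJ)/def2-TZVP by 0.2 kcal/mol: within the allowance.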